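Bonds to make and unmake in `C[CH:3]=[C:8]=O.FC=[C:6]=[O:7]>>C[C@@H:3]1[C:8](=O)[O:7]/[C:6]1=C/F`: C3-C6 forms, C8-O7 forms, C3-C8 drops to a single bond and C6-O7 drops to a single bond.

As drawn, from left to right, this step is a [2+2] cycloaddition of two ketenes to a 4-alkylidene beta-lactone (the diketene type).

Partners. `C[CH:3]=[C:8]=O` is methylketene. Its cumulated unit runs from C3 through C8 to an unlabelled oxygen. C3 is the end carbon and carries the methyl group and one hydrogen. C8 is the central carbon, double-bonded to C3 and to that oxygen, with no substituent. `[O:7]=[C:6]=CF` is fluoroketene. Its cumulated unit runs from an unlabelled end carbon through C6 to O7. That end carbon carries the fluorine and one hydrogen, C6 is the central carbon, and O7 is the oxygen.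

The pairing joins unlike positions. C3, the end carbon of methylketene, bonds to C6, the central carbon of fluoroketene. C8, the central carbon of methylketene, bonds to O7, the oxygen of fluoroketene. Methylketene reacts across its carbon-carbon double bond, C3-C8, and fluoroketene across its carbon-oxygen double bond, C6-O7. The oxygen on C8 and the double bond from C6 to the fluorinated carbon stand off the list of changes, and both are drawn in the product too.

The product has a four-membered ring of C3, C8, O7 and C6. C3 is now a stereocentre bearing the methyl group and its hydrogen. C8 is a ring carbonyl carbon bound to O7. C6 bears the exocyclic double bond, with its geometry defined as drawn.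

Barriers from the separated molecules, in electronic energy, in the gas phase, on geometries optimised at B3LYP-D3(BJ)/def2-SVP. At B3LYP-D3(BJ)/def2-SVP this step's barrier is 6.7 kcal/mol, at ωB97M-V/def2-TZVP 8.9 kcal/mol: a move by +2.2 kcal/mol. Eight of ten of the 266 steps of its class computed alike show a move between +0.7 kcal/mol and +3.4 kcal/mol, with a median of +2.4 kcal/mol: this step lies inside that span. For a next step of this class computed alike: add the class's median to the barrier at B3LYP-D3(BJ)/def2-SVP and allow for 1.7 kcal/mol: so near the sum came to the barrier at ωB97M-V/def2-TZVP in eight of ten or more of these steps. For this step the sum is 9.1 kcal/mol and the barrier at ωB97M-V/def2-TZVP 8.9 kcal/mol: 0.2 kcal/mol apart, within the allowance.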